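Let us begin with what the forecaster could see, and what not. It could see the drawn structures, `C=C[C@H](O)[N@@H+:2]([O-:5])[CH3:7]` on the left and `C=CC(O)[NH:2][O:5][CH3:7]` on the right, the two bonds that change, and the method that was to be used. It saw no energy, no length and no bond order. You are in the same position for the next few minutes, so look at the drawing with me.

What does the drawing say? N2 carries a formal positive charge and a hydrogen, O5 carries a formal negative charge, and the two are bonded to each other. The methyl carbon C7 sits on N2. In the product C7 sits on O5, and no formal charge is left. C7-N2 breaks and C7-O5 forms, while the nitrogen-oxygen bond is drawn on both sides.

How did the forecaster go on from there? The forecaster reasoned that C7 would have to bridge N2 and O5 in a tight triangle of three atoms. It reasoned that a plain methyl carbon could draw no help from conjugation during the shift, so it expected the step to be costly. The forecaster thought that the loss of the charge separation should make the step release energy, and that this should take something off the cost. For the geometry it expected C7 to stand roughly equally distant from both heteroatoms, with both partial bonds stretched, and it guessed the breaking bond would be slightly the shorter of the two. The forecaster concluded that the transition state should be called central.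

Now to the calculation, and geometry comes before energy. Where does C7 start and where does it end? The optimised structures show C7-N2 measuring 1.49 Å at the reactant end of the path and C7-O5 measuring 1.41 Å at the product end of the path. At the saddle point you find C7-O5 measuring 1.86 Å at the transition state. For this forming bond, the forecast of 2.05 Å for C7-O5 is 0.19 Å longer than the calculated value. The bond to nitrogen is next, and the same structure has C7-N2 measuring 1.79 Å. The forecast of 1.97 Å for C7-N2 is 0.18 Å longer than the calculated value.

How far have the two bonds come by then? One convention before you read on: the bond orders are of Wiberg's kind, in the IAO basis and the charges are IAO charges, at B3LYP-D3(BJ)/def2-SVP. Counted that way, C7-O5 has made 37% of its change in bond order at the transition state, and C7-N2 has made 45% of its change in bond order. In the calculation, the two forming and breaking bonds have made 41% of their change in bond order on average. On the look of the saddle point, the blind forecast that the transition state would be central holds: the transition state is central.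

That leaves the height of the climb. A word on bookkeeping: unless something else is named, an energy here is an electronic energy at ωB97M-V/def2-TZVP on geometries from B3LYP-D3(BJ)/def2-SVP in the gas phase, and a barrier is counted from the minimum at the reactant end of the path. The shift of the methyl group comes out with a barrier of 63.7 kcal/mol in electronic energy above the minimum at the reactant end of the path at ωB97M-V/def2-TZVP//B3LYP-D3(BJ)/def2-SVP in the gas phase. As to that height, the blind forecast of 45.0 kcal/mol for the barrier in electronic energy above the minimum at the reactant end of the path at ωB97M-V/def2-TZVP//B3LYP-D3(BJ)/def2-SVP in the gas phase lies 18.7 kcal/mol under the calculated value.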